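We begin with the one bond that has to break in `COc1ccc([C:6]2=[CH:5][CH2:1][N:3]2C(C)=O)cc1>>COc1ccc(/[C:6]([CH:5]=[CH2:1])=[N:3]\C(C)=O)cc1`: N3-C1. No bond is drawn as forming. As drawn, from left to right, this step is a ring opening of N-acyl-2-azetines to N-acyl-1-azadienes.

The drawn reactant holds a four-membered ring. Across the drawing, C6-C5 drops to a single bond. N3-C6 rises to a double bond, and so does C5-C1. The acetyl group sits on N3 and the methoxyphenyl group on C6; C1 is a methylene end, and C5 carries a hydrogen.

How far does N3-C1 stretch on the way to the saddle point? How much of that bond has gone there, and how far have its neighbours in the ring moved? Which end of the breaking bond takes up electrons? Let us take these in turn, at the structure on top of the climb.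

Before we count, a word on terms: by bond order is meant the Wiberg bond order in the IAO basis, by charge the IAO charge, at B3LYP-D3(BJ)/def2-SVP. The optimised structures have an N3-C1 distance of 1.48 Å at the reactant end of the path and an N3-C1 distance of 2.04 Å at the transition state. The calculation finds a bond order of 0.55 for N3-C1, and N3-C1 has made 48% of its change in bond order. Around the ring, the same structure carries a bond order of 1.31 for N3-C6, a bond order of 1.36 for C5-C1 and a bond order of 1.43 for C6-C5. The saddle point is central, and along the path the bonds change in one stage.

We read the two ends of the breaking bond one at a time. N3 carries a charge of -0.17 e on N3 at the reactant end of the path and then a charge of -0.27 e on N3 at the transition state. C1 has a charge of -0.12 e on C1 at the reactant end of the path and then a charge of -0.12 e on C1 at the transition state.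

Now, how high is the climb to this structure? What follows is electronic energy at ωB97M-V/def2-TZVP on geometries from B3LYP-D3(BJ)/def2-SVP in the gas phase, with each barrier counted from the reactant at its lowest located minimum, wherever nothing else is named. The climb comes out as a 37.3 kcal/mol barrier above the reactant at its lowest located minimum, in electronic energy at ωB97M-V/def2-TZVP//B3LYP-D3(BJ)/def2-SVP in the gas phase.

Does a surrounding continuum move this climb? At B3LYP-D3(BJ)/def2-SVP, in electronic energy, the SMD (solvation model based on density) continuum model of acetonitrile in place of the gas phase moves the barrier, counted from the reactant at its lowest located minimum, by 0.8 kcal/mol: the two values count as about the same.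

Where does the step end? It ends at the product, with a reaction energy of -9.9 kcal/mol between the reactant and the product, each at its lowest located minimum, in electronic energy at ωB97M-V/def2-TZVP//B3LYP-D3(BJ)/def2-SVP in the gas phase.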